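Let us start with what `[H]/N=[C:4](/O)[C:7](C)(C)[C:6](N)=[O:8]` shows as drawn. C7 is a quaternary carbon: it carries two methyl groups and sits between two carbons. One is C4, which bears a hydroxyl group and a double bond to an imine nitrogen. The other is C6, the carbon of a primary amide, with its amino group and its double bond to O8.

Now the product, `[H]/N=[C:4](/O)[C:6]1(N)[O:8][C:7]1(C)C`. Here C6, O8 and C7 make up a three-membered ring, an epoxide, and C4 with its groups is attached to C6. So we can write down what must happen. C7-C4 breaks. C6-C4 forms. C7-O8 forms. C6-O8 drops to a single bond. The whole group around C4 moves over from one carbon to its neighbour while the oxygen closes onto the carbon that it leaves. At the saddle point the reacting atoms C4, C7, C6 and O8 form a ring of four atoms.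

Before any energy goes on the board, the convention: energies are given in electronic energy at B3LYP-D3(BJ)/def2-SVP in the gas phase, unless something else is named, and a barrier is counted from the minimum at the reactant end of the path.

How high is the barrier for this shift, and where does the epoxide lie relative to the open amide? For the climb the calculation finds an 87.1 kcal/mol barrier in electronic energy above the minimum at the reactant end of the path at B3LYP-D3(BJ)/def2-SVP in the gas phase. For the two ends of the path we get a 37.7 kcal/mol reaction energy in electronic energy between the minima at the two ends of the path at B3LYP-D3(BJ)/def2-SVP in the gas phase.

What remains of these numbers when the dispersion term is left out? The single points give an 86.7 kcal/mol barrier in electronic energy above the minimum at the reactant end of the path at B3LYP/def2-SVP//B3LYP-D3(BJ)/def2-SVP in the gas phase. Beside it stands a 36.1 kcal/mol reaction energy in electronic energy between the minima at the two ends of the path at B3LYP/def2-SVP//B3LYP-D3(BJ)/def2-SVP in the gas phase. For the term itself, at B3LYP-D3(BJ)/def2-SVP, in electronic energy, the D3(BJ) dispersion term moves the barrier, counted from the minimum at the reactant end of the path, by 0.4 kcal/mol, which counts as about the same.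

And what does the third level say? We write down an 87.8 kcal/mol barrier in electronic energy above the minimum at the reactant end of the path at ωB97M-V/def2-TZVP//B3LYP-D3(BJ)/def2-SVP in the gas phase. The epoxide comes with a 34.1 kcal/mol reaction energy in electronic energy between the minima at the two ends of the path at ωB97M-V/def2-TZVP//B3LYP-D3(BJ)/def2-SVP in the gas phase. As for the difference, going from B3LYP-D3(BJ)/def2-SVP to ωB97M-V/def2-TZVP//B3LYP-D3(BJ)/def2-SVP, in electronic energy in the gas phase, moves the barrier, counted from the minimum at the reactant end of the path, by 0.7 kcal/mol, which counts as about the same.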